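Let us start with what is drawn on the board, `Clc1ccccc1[C:7]([O:4][CH2:8][CH:3]=[CH2:5])=[CH2:2]`. C7 carries the chlorophenyl ring, with the chlorine on the ring carbon next to the point of attachment. C7 also holds the methylene end C2 and the ether oxygen O4. From O4 the chain runs on through C8 and C3 to the terminal methylene C5, and none of these three carbons bears anything but hydrogen. To reach `Clc1ccccc1[C:7](=[O:4])[CH2:2][CH2:5][CH:3]=[CH2:8]`, C2-C5 forms and O4-C8 breaks. C7-O4 rises to a double bond, and so does C8-C3, whereas C2-C7 drops to a single bond, as does C3-C5. The reacting atoms make a ring of six at the transition state, in the chair shape.

What would we say with no computer at hand? The forecaster reasoned that the aryl group on C7 would stabilise positive character developing there as the carbon-oxygen bond loosens. It thought that the neighbouring chlorine would twist the ring out of conjugation with the enol ether, and that this should take some stabilisation from the reactant and bring the barrier down somewhat. The forecaster argued that the bare allyl part would add no bias of its own. For the reaction energy, it reasoned that the trade of bonds toward a carbonyl group should release a good deal of energy, and that conjugation of the aryl group with the new ketone should add to this.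

Now we need a convention: energies are given in electronic energy at ωB97M-V/def2-TZVP//B3LYP-D3(BJ)/def2-SVP in the gas phase, unless something else is named, and a barrier is counted from the reactant at its lowest located minimum. For this saddle point we write down a barrier of 30.0 kcal/mol in electronic energy above the reactant at its lowest located minimum at ωB97M-V/def2-TZVP//B3LYP-D3(BJ)/def2-SVP in the gas phase. On the height of the climb, the blind forecast of 27.0 kcal/mol for the barrier in electronic energy above the reactant at its lowest located minimum at ωB97M-V/def2-TZVP//B3LYP-D3(BJ)/def2-SVP in the gas phase was 3.0 kcal/mol too low. The blind forecast of -21.0 kcal/mol for the reaction energy in electronic energy between the separate, relaxed molecules of the two sides at ωB97M-V/def2-TZVP//B3LYP-D3(BJ)/def2-SVP in the gas phase was 0.8 kcal/mol too low, which counts as a hit.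

Next we walk through the kinds of energy. Zero-point energy is the vibrational energy that a molecule keeps even in its lowest quantum state. With it included, going from electronic energy to electronic energy with zero-point energy at B3LYP-D3(BJ)/def2-SVP in the gas phase moves the barrier, counted from the reactant at its lowest located minimum, by 0.8 kcal/mol, which counts as about the same. One step on, going from electronic energy to enthalpy at B3LYP-D3(BJ)/def2-SVP in the gas phase lowers the barrier, counted from the reactant at its lowest located minimum, by 1.4 kcal/mol. With entropy included we get a barrier of 30.5 kcal/mol in free energy (harmonic, 1 atm) above the reactant at its lowest located minimum at ωB97M-V/def2-TZVP//B3LYP-D3(BJ)/def2-SVP in the gas phase. Treating the low modes differently, going from electronic energy to free energy (low modes after Grimme, 1 atm) at B3LYP-D3(BJ)/def2-SVP in the gas phase moves the barrier, counted from the reactant at its lowest located minimum, by 0.1 kcal/mol, which counts as about the same. With the other standard state we have a barrier of 30.1 kcal/mol in free energy (low modes after Grimme, 1 M) above the reactant at its lowest located minimum at ωB97M-V/def2-TZVP//B3LYP-D3(BJ)/def2-SVP in the gas phase.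

Then the same geometries at other levels: the barrier in electronic energy above the reactant at its lowest located minimum in the gas phase, always with the saddle point and the minima on both sides as optimised at B3LYP-D3(BJ)/def2-SVP, comes to 24.1 kcal/mol at B3LYP-D3(BJ)/def2-SVP, 29.7 kcal/mol at M06-2X/6-31G(d), 29.3 kcal/mol at ωB97X-D/6-311+G(d,p), 30.8 kcal/mol at ωB97X-D/def2-SVP and 30.0 kcal/mol at ωB97M-V/def2-TZVP. Against the geometry's own level, going from B3LYP-D3(BJ)/def2-SVP to M06-2X/6-31G(d)//B3LYP-D3(BJ)/def2-SVP, in electronic energy in the gas phase, raises the barrier, counted from the reactant at its lowest located minimum, by 5.6 kcal/mol, and going from B3LYP-D3(BJ)/def2-SVP to ωB97X-D/def2-SVP//B3LYP-D3(BJ)/def2-SVP, in electronic energy in the gas phase, raises the barrier, counted from the reactant at its lowest located minimum, by 6.8 kcal/mol. The media come at the end of our walk. For toluene, going from the gas phase to the SMD (solvation model based on density) continuum model of toluene at B3LYP-D3(BJ)/def2-SVP, in electronic energy, moves the barrier, counted from the reactant at its lowest located minimum, by 0.2 kcal/mol, which counts as about the same. For acetonitrile, going from the gas phase to the SMD (solvation model based on density) continuum model of acetonitrile at B3LYP-D3(BJ)/def2-SVP, in electronic energy, moves the barrier, counted from the reactant at its lowest located minimum, by 0.0 kcal/mol, which counts as about the same.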